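`CC[C:3](CC)=[N+:1](C)[BH3-:5]`

H5-C3 has to be made and B5-H5 has to be broken: those are the two bonds you read off `CC[C:3](CC)=[N+:1](C)[BH3-:5]>>CC[CH:3](CC)[N:1](C)[BH2:5]`. As drawn, from left to right, this step is a hydride shift from boron to carbon in the Lewis adduct of a borane and an imine. The step starts from the Lewis adduct of the borane and the imine, and the B-N bond stays; the saddle point and the path are computed here for that adduct alone, in the gas phase. What do you see in the reactant? C3 carries two ethyl groups, bears no hydrogen and is double-bonded to N1. N1 bears a methyl group and B5, and it has a formal positive charge. B5 holds three hydrogens, H5 among them, and it has a formal negative charge. And what is new in the product? H5-C3 is the new bond, and C3-N1 drops to a single bond. C3 now bears the former H5 and its two ethyl groups, N1 is a neutral nitrogen, and B5 is a neutral boron with two hydrogens. The two barriers are taken from the reactant at its lowest located minimum; one level serves throughout, B3LYP-D3(BJ)/def2-SVP in the gas phase, for geometries and harmonic frequencies too; in this class one molecule passes through the saddle point. Zero-point energy is what a molecule's vibrations keep at absolute zero; a barrier takes in its change from starting point to saddle point. With zero-point energy the barrier of this step reads 26.4 kcal/mol, in electronic energy 27.7 kcal/mol: they differ by the correction, -1.3 kcal/mol. Among 108 steps of this class the correction runs from -1.7 kcal/mol to -0.9 kcal/mol in four cases of five, with -1.4 kcal/mol as its median; the step told here lies inside that range. To estimate a further step of this class, take 1.4 kcal/mol off its electronic barrier and expect to be within 0.5 kcal/mol, as for at least four in five counted steps. Checked on this step itself: 26.3 kcal/mol from the rule, 26.4 kcal/mol from the calculation, a distance of 0.1 kcal/mol, inside the margin.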